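One bond has to be made and two have to be broken in `C[S@@:8](=[O:6])[C:3](C)(CCC(F)(F)F)[CH3:7]>>C[S:8][OH:6].C[C:3](CCC(F)(F)F)=[CH2:7]`: H7-O6 is made, while H7-C7 and C3-S8 are broken.

The step drawn here, read from left to right, is a sulfoxide syn elimination.

What does the starting molecule hold at its reacting atoms? In `C[S@@:8](=[O:6])[C:3](C)([CH3:7])CCC(F)(F)F`, S8 is a stereocentre as drawn, and it bears a methyl group, O6 and C3. The sulfur-oxygen bond is drawn double here. C3 bears S8 and three carbon groups: a methyl group, a two-carbon chain that ends in a trifluoromethyl group, and the methyl carbon C7, which holds H7.

Where does each atom go? H7 passes from C7 to O6. C3-S8 breaks, and C7-C3 rises to a double bond.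

What comes out? One product is `C[S:8][OH:6]`, in which S8 bears the methyl group and O6, now by a single bond, and O6 bears the former H7. The other is the alkene `[CH2:7]=[C:3](C)CCC(F)(F)F`, with C7 as its methylene end.

The zero of every barrier is the reactant at its lowest located minimum; barriers are told in electronic energy, at B3LYP-D3(BJ)/def2-SVP; nothing was optimised in a solvent model: the gas-phase geometries are kept, and the energy in such a model is computed on them as they are.

For this step the calculation gives a barrier of 24.1 kcal/mol in a conductor-like polarizable continuum model of acetonitrile and of 23.6 kcal/mol in the SMD (solvation model based on density) continuum model of acetonitrile: a change of -0.5 kcal/mol.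

In the class as counted, 117 steps, this change of model moves the barrier by -0.7 kcal/mol in the median; -1.0 kcal/mol to -0.4 kcal/mol covers eight of ten steps; this step, itself counted, lies within that span.

If a further step of this class is in question, to get the barrier in the SMD model of acetonitrile, take 0.7 kcal/mol off the one in the conductor-like model of acetonitrile; the margin that goes with the estimate is 0.3 kcal/mol, the farthest that the span runs from its median; the margin takes up the spread of the shift: how near a continuum model comes to a real solvent is another matter.

With this step's own numbers the rule reads 24.1 kcal/mol less 0.7 kcal/mol, or 23.4 kcal/mol, beside 23.6 kcal/mol computed in the SMD model of acetonitrile, and that leaves 0.2 kcal/mol, inside the margin; with nothing taken off the gap would be 0.5 kcal/mol. On the same geometries the more reliable ωB97M-V/def2-TZVP puts this step's gas-phase barrier 11.9 kcal/mol higher than B3LYP-D3(BJ)/def2-SVP does.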